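The question: how high is the barrier of the step `CO[c:9]1[cH:5][cH:3][cH:7]c(=O)[o:10]1.C[C:6]#[CH:1]>>CO[C@@:9]12[CH:5]=[CH:3][C@@H:7](C(=O)[O:10]1)[CH:1]=[C:6]2C`, and how does that number depend on what is counted as the barrier?

In the ring of `CO[c:9]1[cH:5][cH:3][cH:7]c(=O)[o:10]1`, C9 carries the methoxy group and is bonded to the ring oxygen O10, while C7 carries a hydrogen and is bonded to the ring carbonyl carbon. In `[CH:1]#[C:6]C`, C6 carries the methyl group and C1 carries a hydrogen. Both C7-C1 and C9-C6 are new bonds in the drawn product, where the ring carbonyl group and O10 bridge C7 and C9. C3-C5 rises to a double bond, C3-C7 and C5-C9 drop to single bonds, and the triple bond C1-C6 is drawn as a double bond in the product.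

The step drawn here, read from left to right, is a Diels-Alder reaction of a 2-pyrone with an alkyne.

One saddle point lies between these two ends, yet which number belongs to it? What does it come to in bare electronic energy, how far does it move from one kind of energy to the next, and how far with the level of theory or a solvent model?

For the answer, unless the sentence names something else, read every energy as electronic energy at ωB97M-V/def2-TZVP on geometries from B3LYP-D3(BJ)/def2-SVP in the gas phase and every barrier as measured from the separated molecules. On that convention the step has a barrier of 25.9 kcal/mol in electronic energy above the separated molecules at ωB97M-V/def2-TZVP//B3LYP-D3(BJ)/def2-SVP in the gas phase.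

The kinds of energy now come one at a time, starting from that value. Zero-point energy comes in, and the step shows a barrier of 27.0 kcal/mol in electronic energy with zero-point energy above the separated molecules at ωB97M-V/def2-TZVP//B3LYP-D3(BJ)/def2-SVP in the gas phase. Counted as a shift, the barrier, counted from the separated molecules, rises by 1.1 kcal/mol when electronic energy with zero-point energy takes the place of electronic energy at B3LYP-D3(BJ)/def2-SVP in the gas phase.

The enthalpy of activation is the difference in enthalpy between the saddle point and the separated molecules, which adds zero-point energy, thermal energy and the pressure-volume term to the electronic energy. The calculation arrives at a barrier of 26.3 kcal/mol in enthalpy above the separated molecules at ωB97M-V/def2-TZVP//B3LYP-D3(BJ)/def2-SVP in the gas phase. Here the barrier, counted from the separated molecules, moves by 0.4 kcal/mol when enthalpy takes the place of electronic energy at B3LYP-D3(BJ)/def2-SVP in the gas phase: the two values count as about the same.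

Free energy is the next kind. The harmonic treatment yields a barrier of 39.0 kcal/mol in free energy (harmonic, 1 atm) above the separated molecules at ωB97M-V/def2-TZVP//B3LYP-D3(BJ)/def2-SVP in the gas phase. As a shift, the barrier, counted from the separated molecules, rises by 13.1 kcal/mol when free energy (harmonic, 1 atm) takes the place of electronic energy at B3LYP-D3(BJ)/def2-SVP in the gas phase.

The treatment of low modes comes next. Here the saddle point carries a barrier of 39.2 kcal/mol in free energy (low modes after Grimme, 1 atm) above the separated molecules at ωB97M-V/def2-TZVP//B3LYP-D3(BJ)/def2-SVP in the gas phase. In the same way, the barrier, counted from the separated molecules, rises by 13.3 kcal/mol when free energy (low modes after Grimme, 1 atm) takes the place of electronic energy at B3LYP-D3(BJ)/def2-SVP in the gas phase.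

The standard state comes last among the kinds. The harmonic case carries a barrier of 37.1 kcal/mol in free energy (harmonic, 1 M) above the separated molecules at ωB97M-V/def2-TZVP//B3LYP-D3(BJ)/def2-SVP in the gas phase. Its counterpart with the low modes treated is a barrier of 37.3 kcal/mol in free energy (low modes after Grimme, 1 M) above the separated molecules at ωB97M-V/def2-TZVP//B3LYP-D3(BJ)/def2-SVP in the gas phase.

Now the level of theory, with the geometries left as they are. In the calculation, one set of structures, the saddle point and the minima on both sides as optimised at B3LYP-D3(BJ)/def2-SVP, gives a barrier in electronic energy above the separated molecules in the gas phase of 22.1 kcal/mol at B3LYP-D3(BJ)/def2-SVP, 26.0 kcal/mol at B3LYP-D3(BJ)/def2-TZVP, 19.3 kcal/mol at PBE0-D3(BJ)/def2-SVP, 25.1 kcal/mol at ωB97X-D/def2-SVP and 25.9 kcal/mol at ωB97M-V/def2-TZVP. Step by step, set against B3LYP-D3(BJ)/def2-SVP, B3LYP-D3(BJ)/def2-TZVP//B3LYP-D3(BJ)/def2-SVP raises the barrier, counted from the separated molecules, by 3.9 kcal/mol; both barriers are in electronic energy in the gas phase. Next, set against B3LYP-D3(BJ)/def2-SVP, PBE0-D3(BJ)/def2-SVP//B3LYP-D3(BJ)/def2-SVP lowers the barrier, counted from the separated molecules, by 2.8 kcal/mol; both barriers are in electronic energy in the gas phase. Then, set against B3LYP-D3(BJ)/def2-SVP, ωB97X-D/def2-SVP//B3LYP-D3(BJ)/def2-SVP raises the barrier, counted from the separated molecules, by 3.0 kcal/mol; both barriers are in electronic energy in the gas phase.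

Solvent models come last. At B3LYP-D3(BJ)/def2-SVP, in electronic energy, a conductor-like polarizable continuum model of acetonitrile in place of the gas phase raises the barrier, counted from the separated molecules, by 1.7 kcal/mol. Likewise, at B3LYP-D3(BJ)/def2-SVP, in electronic energy, the SMD (solvation model based on density) continuum model of acetonitrile in place of the gas phase raises the barrier, counted from the separated molecules, by 1.4 kcal/mol. For the third model, at B3LYP-D3(BJ)/def2-SVP, in electronic energy, a conductor-like polarizable continuum model of toluene in place of the gas phase moves the barrier, counted from the separated molecules, by 1.0 kcal/mol: the two values count as about the same.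

Where does the step lead? The step has a -22.4 kcal/mol reaction energy in electronic energy between the minima at the two ends of the path at B3LYP-D3(BJ)/def2-SVP in the gas phase. It also has a -27.5 kcal/mol reaction energy in electronic energy between the minima at the two ends of the path at ωB97M-V/def2-TZVP//B3LYP-D3(BJ)/def2-SVP in the gas phase.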